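Notes to self on this step, drawn as `Clc1cccc(C[C:5]#[CH:2])c1.C[S:6][OH:1]>>C[S@:6]([C:5](Cc1cccc(Cl)c1)=[CH2:2])=[O:1]`. C2 is the terminal alkyne carbon and carries one hydrogen. C5 is the internal alkyne carbon, and it bears a methylene group that leads to a benzene ring with a chlorine on it. On the other molecule, S6 carries a methyl group and O1, and O1 carries H1. Two bonds form and one breaks: C2-H1 and C5-S6 are new, and O1-H1 is lost. C2-C5 is drawn triple on the left and double on the right, and O1-S6 goes from single to double. On the product side, S6 carries the methyl group, O1 and C5, and C2 is a methylene end that includes H1. The step drawn here, read from left to right, is a syn addition of a sulfenic acid to an alkyne over five centres, giving the vinyl sulfoxide.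

The saddle point and the minima on both sides were optimised at B3LYP-D3(BJ)/def2-SVP. Every other level in these notes is a single point on those structures. Questions to keep in view: how high is the barrier at the level of the geometry? What does each single-point level do to that barrier, and in which direction? How large is the reaction energy at each level? The setting, unless another is named: electronic energy, B3LYP-D3(BJ)/def2-SVP, the gas phase, with a barrier measured from the separated molecules.

Shifts come first, one level at a time. I start with the two levels that keep the basis set of the geometry's own level. Set against B3LYP-D3(BJ)/def2-SVP, B3LYP/def2-SVP//B3LYP-D3(BJ)/def2-SVP raises the barrier, counted from the separated molecules, by 9.9 kcal/mol; both barriers are in electronic energy in the gas phase. Set against B3LYP-D3(BJ)/def2-SVP, ωB97X-D/def2-SVP//B3LYP-D3(BJ)/def2-SVP raises the barrier, counted from the separated molecules, by 5.1 kcal/mol; both barriers are in electronic energy in the gas phase. Now the two levels with the other basis set. Set against B3LYP-D3(BJ)/def2-SVP, M06-2X/def2-TZVP//B3LYP-D3(BJ)/def2-SVP raises the barrier, counted from the separated molecules, by 6.8 kcal/mol; both barriers are in electronic energy in the gas phase. Set against B3LYP-D3(BJ)/def2-SVP, ωB97M-V/def2-TZVP//B3LYP-D3(BJ)/def2-SVP raises the barrier, counted from the separated molecules, by 6.4 kcal/mol; both barriers are in electronic energy in the gas phase.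

Now the barriers themselves, in the same order of levels, beginning with the level of the geometry. For this addition the calculation finds a barrier of 3.5 kcal/mol above the separated molecules, in electronic energy at B3LYP-D3(BJ)/def2-SVP in the gas phase. Next on my list stands a barrier of 13.4 kcal/mol above the separated molecules, in electronic energy at B3LYP/def2-SVP//B3LYP-D3(BJ)/def2-SVP in the gas phase. After that I note a barrier of 8.6 kcal/mol above the separated molecules, in electronic energy at ωB97X-D/def2-SVP//B3LYP-D3(BJ)/def2-SVP in the gas phase. Then comes a barrier of 10.3 kcal/mol above the separated molecules, in electronic energy at M06-2X/def2-TZVP//B3LYP-D3(BJ)/def2-SVP in the gas phase. The list closes with a barrier of 9.9 kcal/mol above the separated molecules, in electronic energy at ωB97M-V/def2-TZVP//B3LYP-D3(BJ)/def2-SVP in the gas phase.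

Now the other end of the path: the vinyl sulfoxide against the two starting molecules, levels in the same order. The step has a reaction energy that comes to -29.6 kcal/mol between the separate, relaxed molecules of the two sides, in electronic energy at B3LYP-D3(BJ)/def2-SVP in the gas phase. Next on my list stands a reaction energy that comes to -20.1 kcal/mol between the separate, relaxed molecules of the two sides, in electronic energy at B3LYP/def2-SVP//B3LYP-D3(BJ)/def2-SVP in the gas phase. After that I note a reaction energy that comes to -28.2 kcal/mol between the separate, relaxed molecules of the two sides, in electronic energy at ωB97X-D/def2-SVP//B3LYP-D3(BJ)/def2-SVP in the gas phase. Then comes a reaction energy that comes to -29.8 kcal/mol between the separate, relaxed molecules of the two sides, in electronic energy at M06-2X/def2-TZVP//B3LYP-D3(BJ)/def2-SVP in the gas phase. The list closes with a reaction energy that comes to -32.7 kcal/mol between the separate, relaxed molecules of the two sides, in electronic energy at ωB97M-V/def2-TZVP//B3LYP-D3(BJ)/def2-SVP in the gas phase.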